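Start with what the drawings show. The first partner, `C[C:6](N)=[CH2:4]`, is an alkene whose carbon C6 carries a methyl group and an amino group, while C4 is a plain methylene end. The second partner, `C[NH:7][CH:5]=O`, is a formamide: the formyl carbon C5 bears an oxygen and a hydrogen and is bonded to N7, which carries a methyl group and a hydrogen. In the product `C[C:6](N)([CH:5]=O)[CH2:4][NH:7]C` the formyl group sits on C6 and the methylamino group on C4. So C5-C6 forms, N7-C4 forms, N7-C5 breaks, and C6-C4 drops to a single bond. The four reacting atoms make up a ring of four atoms at the transition state.

What would one expect from the structures alone? The forecaster reasoned that a four-centre exchange is hard because the forming and breaking bonds should overlap poorly all at once. It reasoned that the amino group on C6 would push electron density to C4, so that the new bonds would join like to like in polarity. The forecaster argued that the lone pair on N7 should be shared with the carbonyl group, so that cleaving N7-C5 would cost that sharing. From all this the forecaster expected a very high barrier. It thought the product should be no more stable than the reactants, so the transition state was expected to be late. The forecaster pictured two stages through one transition state, in which N7-C5 would stretch and C5-C6 would form first, and N7 would close onto C4 only afterwards.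

Now the path itself, from the reactant end. Two conventions are needed: energies are given in electronic energy at B3LYP-D3(BJ)/def2-SVP in the gas phase, unless something else is named, and a barrier is counted from the complex of the two partners, and by bond order is meant the Wiberg bond order in the IAO basis.

Look at how the four ring atoms stand where the bond changes begin: at 2% of the stretch of the path in which the bonds change the electronic energy at B3LYP-D3(BJ)/def2-SVP in the gas phase is 34.3 kcal/mol above the complex of the two partners, with C5-C6 at 2.46 Å (bond order 0.03), N7-C4 at 2.37 Å (0.02), N7-C5 at 1.40 Å (1.11).

The next place to look is the top of the profile, again at the two new contacts and at the amide bond. At 36% of that stretch the energy is 67.2 kcal/mol, with C5-C6 at 2.00 Å (bond order 0.42), N7-C4 at 1.94 Å (0.47), N7-C5 at 1.55 Å (0.81). The climb comes out as a 67.2 kcal/mol barrier in electronic energy above the complex of the two partners at B3LYP-D3(BJ)/def2-SVP in the gas phase. A single-point energy on the same geometry yields a 68.5 kcal/mol barrier in electronic energy above the complex of the two partners at ωB97M-V/def2-TZVP//B3LYP-D3(BJ)/def2-SVP in the gas phase. As to the height, the blind forecast of 50.0 kcal/mol for the barrier in electronic energy above the complex of the two partners at B3LYP-D3(BJ)/def2-SVP in the gas phase lies 17.2 kcal/mol under the calculated value.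

Where on the path does this saddle point sit? The blind forecast that the transition state would be late does not hold: judged by how far the bond changes have come, the transition state is central.

Do the two new bonds go one by one? In the calculation, along the path N7-C4 and C5-C6 change together. For the amide bond against the new bond to nitrogen: the blind forecast that N7-C5 would change before N7-C4 along the path has the numbers leaning against it: the bond orders at the transition state put N7-C4 ahead, though it does not lead by enough on every measure for a firm call. The forecast that the path would run in two stages does not hold: the path has a single stage.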